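`N/[N:4]=[N:9]/[CH2:6][C:3](N)=O`

An amino group sits on N4 and a methylene group, C6, sits on N9 in the step `N/[N:4]=[N:9]/[CH2:6][C:3](N)=O>>N[N:4]([N:9]=[CH2:6])[C:3](N)=O`. C6 carries C3, the carbonyl carbon of a primary amide, and C3 bears a doubly bonded oxygen and a second amino group. N4 and N9 are joined by a double bond, and with the amino nitrogen on N4 they make a chain of three nitrogen atoms. Steps of two public data sets, computed anew, with the same pattern of forming, breaking and order-changing bonds between the same elements make up its class.

Which bonds change, and between which atoms? The amide carbon C3 stands on C6 in the reactant and on N4 in the product. C6-C3 breaks and C3-N4 forms, in the same step. C6-N9 rises to a double bond, and N4-N9 drops to a single bond.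

What stays untouched? The oxygen and the amino group on C3 remain on C3, the amino group on N4 remains on N4, and C6 keeps its two hydrogen atoms. No hydrogen atom changes its partner between the two sides of the arrow.

What shape do the reacting atoms take between the two ends? At the saddle point C3, N4, N9 and C6 form a ring of four atoms.

What is new in the product? N4 now bears the amide carbon beside its amino group and N9, with three single bonds, and the chain ends in a methylene group doubly bonded to N9. The amide carbon has no bond to another carbon atom.

On geometries from B3LYP-D3(BJ)/def2-SVP throughout: electronic energies in the gas phase, with barriers from the minimum at the reactant end of the path. -0.4 kcal/mol: by so much this step's barrier moves from M06-2X/def2-TZVP, 73.2 kcal/mol, to ωB97M-V/def2-TZVP, 72.8 kcal/mol. For that change the class's median is -0.2 kcal/mol over 30 steps computed alike; eight of ten lie between -0.7 kcal/mol and +0.5 kcal/mol; this step lies inside that span. Between M06-2X/def2-TZVP and ωB97M-V/def2-TZVP the class's median move is small, -0.2 kcal/mol: on a next step of this class computed alike it is the allowance that counts: 0.7 kcal/mol around the barrier at M06-2X/def2-TZVP with the median added, as in eight of ten or more of these steps. For this step too the sum came within the allowance: 73.0 kcal/mol, 0.2 kcal/mol from its barrier at ωB97M-V/def2-TZVP; taken as it is, the barrier at M06-2X/def2-TZVP misses that at ωB97M-V/def2-TZVP by 0.4 kcal/mol; this step is one of the 30 steps counted.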